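Start with the two drawings. In `C[CH:9]=[C:4]=O` a methyl group sits on C9, and C9 is double-bonded to C4, which carries the ketene oxygen. In `[O:2]=[C:7]=CBr` a bromine sits on the carbon next to C7, and C7 is double-bonded to O2. The reaction as drawn is `C[CH:9]=[C:4]=O.BrC=[C:7]=[O:2]>>C[C@H:9]1[C:4](=O)[O:2]/[C:7]1=C\Br`.

The step drawn here, read from left to right, is a [2+2] cycloaddition of two ketenes to a 4-alkylidene beta-lactone (the diketene type).

C9-C7 and C4-O2 are the new bonds, while C9-C4 and C7-O2 each drop to a single bond. The product carries a four-membered ring and, outside it, a carbon-carbon double bond bearing the bromine.

The forecaster reasoned that the methyl should push and the bromine should pull, trimming the barrier somewhat. It argued that the crossed approach and a charge-separated transition state should keep the barrier up. The forecaster expected a downhill step, but thought the four-membered ring would hold the gain back. It judged that the lactone carbonyl and the bromine-bearing alkene should still leave the product below the separated ketenes.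

For the numbers that come next, barriers are counted from the separated molecules; unless something else is named they are given in electronic energy, in the gas phase, at ωB97M-V/def2-TZVP//B3LYP-D3(BJ)/def2-SVP. The calculation puts the climb at a 12.3 kcal/mol barrier in electronic energy above the separated molecules at ωB97M-V/def2-TZVP//B3LYP-D3(BJ)/def2-SVP in the gas phase. The blind forecast of 26.0 kcal/mol for the barrier in electronic energy above the separated molecules at ωB97M-V/def2-TZVP//B3LYP-D3(BJ)/def2-SVP in the gas phase came out 13.7 kcal/mol too high.

One saddle point can be quoted several ways, so I take the kinds of energy in turn. Next comes a 14.1 kcal/mol barrier in electronic energy with zero-point energy above the separated molecules at ωB97M-V/def2-TZVP//B3LYP-D3(BJ)/def2-SVP in the gas phase. Then there is a 13.3 kcal/mol barrier in enthalpy above the separated molecules at ωB97M-V/def2-TZVP//B3LYP-D3(BJ)/def2-SVP in the gas phase. After that stands a 26.8 kcal/mol barrier in free energy (harmonic, 1 atm) above the separated molecules at ωB97M-V/def2-TZVP//B3LYP-D3(BJ)/def2-SVP in the gas phase.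

Grimme's treatment of low modes gives each vibration an entropy between that of a harmonic oscillator and that of a free rotor, closer to the rotor the softer the vibration, while zero-point energy and enthalpy stay harmonic. With that treatment the figure becomes a 27.1 kcal/mol barrier in free energy (low modes after Grimme, 1 atm) above the separated molecules at ωB97M-V/def2-TZVP//B3LYP-D3(BJ)/def2-SVP in the gas phase. The last choice here is the standard state. That choice gives a 24.9 kcal/mol barrier in free energy (harmonic, 1 M) above the separated molecules at ωB97M-V/def2-TZVP//B3LYP-D3(BJ)/def2-SVP in the gas phase, and beside it stands a 25.2 kcal/mol barrier in free energy (low modes after Grimme, 1 M) above the separated molecules at ωB97M-V/def2-TZVP//B3LYP-D3(BJ)/def2-SVP in the gas phase.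

Now keep the geometries and change the method. On the geometries optimised at B3LYP-D3(BJ)/def2-SVP, the saddle point's and those of the minima on both sides, the barrier in electronic energy above the separated molecules in the gas phase comes to 11.9 kcal/mol at B3LYP-D3(BJ)/def2-SVP, 12.8 kcal/mol at M06-2X/def2-TZVP, 8.4 kcal/mol at PBE0-D3(BJ)/def2-SVP, 12.9 kcal/mol at ωB97X-D/def2-SVP and 12.3 kcal/mol at ωB97M-V/def2-TZVP. Three of these can be set against the method used for the geometries. In electronic energy in the gas phase, the change from B3LYP-D3(BJ)/def2-SVP to M06-2X/def2-TZVP//B3LYP-D3(BJ)/def2-SVP moves the barrier, counted from the separated molecules, by 1.0 kcal/mol, which counts as about the same. Likewise, in electronic energy in the gas phase, the change from B3LYP-D3(BJ)/def2-SVP to ωB97X-D/def2-SVP//B3LYP-D3(BJ)/def2-SVP moves the barrier, counted from the separated molecules, by 1.0 kcal/mol, which counts as about the same. For the third, in electronic energy in the gas phase, the change from B3LYP-D3(BJ)/def2-SVP to PBE0-D3(BJ)/def2-SVP//B3LYP-D3(BJ)/def2-SVP lowers the barrier, counted from the separated molecules, by 3.5 kcal/mol.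

Two solvents, each with two continuum models, come last. Going from the gas phase to a conductor-like polarizable continuum model of toluene at B3LYP-D3(BJ)/def2-SVP, in electronic energy, lowers the barrier, counted from the separated molecules, by 4.8 kcal/mol. With the second model, going from the gas phase to the SMD (solvation model based on density) continuum model of toluene at B3LYP-D3(BJ)/def2-SVP, in electronic energy, lowers the barrier, counted from the separated molecules, by 4.3 kcal/mol. Turning to the other solvent, going from the gas phase to a conductor-like polarizable continuum model of acetonitrile at B3LYP-D3(BJ)/def2-SVP, in electronic energy, lowers the barrier, counted from the separated molecules, by 9.2 kcal/mol. Its second model comes next: going from the gas phase to the SMD (solvation model based on density) continuum model of acetonitrile at B3LYP-D3(BJ)/def2-SVP, in electronic energy, lowers the barrier, counted from the separated molecules, by 9.6 kcal/mol.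

The step ends in the lactone with its bromomethylene group. The calculation arrives at a -31.9 kcal/mol reaction energy in electronic energy between the minima at the two ends of the path at ωB97M-V/def2-TZVP//B3LYP-D3(BJ)/def2-SVP in the gas phase. Beside it stands a -30.2 kcal/mol reaction energy in electronic energy between the minima at the two ends of the path at B3LYP-D3(BJ)/def2-SVP in the gas phase. The last figure is a -34.5 kcal/mol reaction energy in electronic energy between the separate, relaxed molecules of the two sides at ωB97M-V/def2-TZVP//B3LYP-D3(BJ)/def2-SVP in the gas phase. The blind forecast of -21.0 kcal/mol for the reaction energy in electronic energy between the separate, relaxed molecules of the two sides at ωB97M-V/def2-TZVP//B3LYP-D3(BJ)/def2-SVP in the gas phase came out 13.5 kcal/mol too high.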